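`C[Si:1](C)(C)[CH2:7][C:9](c1ccco1)=[O:3]`

Si1-O3 has to form and Si1-C7 has to break in `C[Si:1](C)(C)[CH2:7][C:9](c1ccco1)=[O:3]>>C[Si:1](C)(C)[O:3][C:9](c1ccco1)=[CH2:7]`. The step drawn here, read from left to right, is a 1,3-shift of a silyl group from carbon to oxygen.

The reactant is a ketone. Its carbonyl carbon C9 carries three partners: O3 through the double bond, the methylene carbon C7, and a furan ring attached through the ring carbon next to the ring oxygen. The furan ring is a five-membered ring of one oxygen and four carbons, drawn the same on both sides of the arrow. C7 has two hydrogens and is bonded to C9 on one side and to Si1 on the other. Si1 has four carbon neighbours in the reactant: three methyl groups and C7. O3 is a terminal oxygen, bonded to C9 alone. In the reactant, Si1 and O3 are linked only through the chain Si1, C7, C9, O3, a chain of four atoms.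

Besides the two bonds at silicon, two bonds of that chain change their order. C7-C9 rises to a double bond. C9-O3 drops to a single bond. The three methyl groups stay on Si1, the furan ring stays on C9, and the two hydrogens stay on C7.

The product is a silyl enol ether. Its new bonds are the link from silicon to O3 and the double bond from C9 to the methylene end C7, and O3 now bears both Si1 and C9.

On geometries from B3LYP-D3(BJ)/def2-SVP throughout: electronic energies in the gas phase, with barriers from the reactant at its lowest located minimum. 31.7 kcal/mol at M06-2X/def2-TZVP, 31.4 kcal/mol at ωB97M-V/def2-TZVP: this step's barrier moves by -0.3 kcal/mol between the two. For that change the class's median is -0.6 kcal/mol over 83 steps computed alike; eight of ten lie between -0.9 kcal/mol and -0.4 kcal/mol; this step lies over the upper end of that span. In eight of ten or more of these steps the class's median, added to the barrier at M06-2X/def2-TZVP, gave the barrier at ωB97M-V/def2-TZVP to within 0.3 kcal/mol: on a next step of the class computed alike allow for that much. This step's own sum, 31.1 kcal/mol, misses its barrier at ωB97M-V/def2-TZVP by 0.3 kcal/mol: within the allowance; the allowance is the longer of the span's two sides, so a step beyond the span's nearer end can still lie within the allowance; with nothing added the two barriers lie 0.3 kcal/mol apart; this step is one of the 83 steps counted.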